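`COC(=O)[C:7]1=[C:1](c2ccccn2)[C@H:9]2O[C@@H:5]1[CH:6]=[CH:2]2`

Exam question: what barrier does this step have at each level of theory used, and how far does each number stand from that of the level that found the geometry?

The reacting atoms sit in a bicyclic skeleton. C7 carries the ester group and C1 carries the pyridine ring, and these two carbons are joined by a double bond. C9 stands next to C1 and C5 next to C7; each of these two carries one hydrogen and is bonded to the bridging oxygen. C6 and C2 each carry one hydrogen, are joined by a double bond, and link C5 to C9. The step as drawn is `COC(=O)[C:7]1=[C:1](c2ccccn2)[C@H:9]2O[C@@H:5]1[CH:6]=[CH:2]2>>COC(=O)[c:7]1[c:1](-c2ccccn2)[cH:9]o[cH:5]1.[CH:2]#[CH:6]`.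

As drawn, from left to right, this step is a retro-Diels-Alder loss of an alkyne from a 7-oxanorbornadiene to a furan.

Two bonds break, C9-C2 and C5-C6. C9-C1 and C7-C5 rise to double bonds, C1-C7 drops to a single bond, and C6-C2 rises to a triple bond. The ester group and the pyridine ring end up on the five-membered ring of the product.

The saddle point and the minima on both sides were optimised at B3LYP-D3(BJ)/def2-SVP. Every other level in this answer is a single point on those geometries. How high is the barrier at the level that found the structures? What do the single points give? And how far does each of their barriers lie from that starting number?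

For the energies, unless something else is named, an energy here is an electronic energy at B3LYP-D3(BJ)/def2-SVP in the gas phase, and a barrier is counted from the reactant at its lowest located minimum. The calculation gives a 38.5 kcal/mol barrier in electronic energy above the reactant at its lowest located minimum at B3LYP-D3(BJ)/def2-SVP in the gas phase. The first single point has a 40.9 kcal/mol barrier in electronic energy above the reactant at its lowest located minimum at B3LYP/6-31G(d)//B3LYP-D3(BJ)/def2-SVP in the gas phase. A second shows a 41.7 kcal/mol barrier in electronic energy above the reactant at its lowest located minimum at M06-2X/6-31G(d)//B3LYP-D3(BJ)/def2-SVP in the gas phase. A third yields a 38.8 kcal/mol barrier in electronic energy above the reactant at its lowest located minimum at M06-2X/def2-TZVP//B3LYP-D3(BJ)/def2-SVP in the gas phase. The fourth comes out with a 44.7 kcal/mol barrier in electronic energy above the reactant at its lowest located minimum at ωB97X-D/def2-SVP//B3LYP-D3(BJ)/def2-SVP in the gas phase. The fifth closes the series with a 42.5 kcal/mol barrier in electronic energy above the reactant at its lowest located minimum at ωB97M-V/def2-TZVP//B3LYP-D3(BJ)/def2-SVP in the gas phase.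

Now the reaction energies. The optimisation itself has a reaction energy in electronic energy between the separate, relaxed molecules of the two sides at B3LYP-D3(BJ)/def2-SVP in the gas phase that comes to 19.2 kcal/mol. Beside it stands a reaction energy in electronic energy between the separate, relaxed molecules of the two sides at B3LYP/6-31G(d)//B3LYP-D3(BJ)/def2-SVP in the gas phase that comes to 16.5 kcal/mol. Next comes a reaction energy in electronic energy between the separate, relaxed molecules of the two sides at M06-2X/6-31G(d)//B3LYP-D3(BJ)/def2-SVP in the gas phase that comes to 21.4 kcal/mol. Then there is a reaction energy in electronic energy between the separate, relaxed molecules of the two sides at M06-2X/def2-TZVP//B3LYP-D3(BJ)/def2-SVP in the gas phase that comes to 15.6 kcal/mol. The remaining two single points give a reaction energy in electronic energy between the separate, relaxed molecules of the two sides at ωB97X-D/def2-SVP//B3LYP-D3(BJ)/def2-SVP in the gas phase that comes to 22.7 kcal/mol and a reaction energy in electronic energy between the separate, relaxed molecules of the two sides at ωB97M-V/def2-TZVP//B3LYP-D3(BJ)/def2-SVP in the gas phase that comes to 19.8 kcal/mol.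

What remains is the distance of each single point from the barrier of the optimisation, taken in the same sequence. For the first, going from B3LYP-D3(BJ)/def2-SVP to B3LYP/6-31G(d)//B3LYP-D3(BJ)/def2-SVP, in electronic energy in the gas phase, raises the barrier, counted from the reactant at its lowest located minimum, by 2.5 kcal/mol. For the second, going from B3LYP-D3(BJ)/def2-SVP to M06-2X/6-31G(d)//B3LYP-D3(BJ)/def2-SVP, in electronic energy in the gas phase, raises the barrier, counted from the reactant at its lowest located minimum, by 3.3 kcal/mol. For the third, going from B3LYP-D3(BJ)/def2-SVP to M06-2X/def2-TZVP//B3LYP-D3(BJ)/def2-SVP, in electronic energy in the gas phase, moves the barrier, counted from the reactant at its lowest located minimum, by 0.3 kcal/mol, which counts as about the same. For the fourth, going from B3LYP-D3(BJ)/def2-SVP to ωB97X-D/def2-SVP//B3LYP-D3(BJ)/def2-SVP, in electronic energy in the gas phase, raises the barrier, counted from the reactant at its lowest located minimum, by 6.2 kcal/mol. Finally, going from B3LYP-D3(BJ)/def2-SVP to ωB97M-V/def2-TZVP//B3LYP-D3(BJ)/def2-SVP, in electronic energy in the gas phase, raises the barrier, counted from the reactant at its lowest located minimum, by 4.0 kcal/mol.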